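The question is how far apart two kinds of calculation put the barrier of this step, where that gap stands within the step's class, and what allowance a next step of the class needs. In `N[O:2][CH3:4].C[C:3](C)=[CH2:8]>>C[C:3](C)([CH2:8][O:2]N)[CH3:4]`, O2 of methoxyamine bears the methyl carbon C4 and an amino group, while C3 of isobutene bears two methyl groups and a double bond to the methylene end C8. A class here gathers steps in which the same bonds change; in this step a carbon-carbon bond forms, a carbon-oxygen bond forms, a carbon-oxygen bond breaks and a carbon-carbon double bond becomes a single bond; its fellow members are steps that start from two molecules, from a public data set, recomputed here. In the steps of one class the same bonds change and the same ones share an atom; the members have at most 10 non-hydrogen atoms. Two molecules enter and one leaves, with nothing split off. Read from the drawings, the methyl carbon C4 changes partners: C4-O2 breaks, and C4-C3 forms at the substituted alkene carbon. O2-C8 forms at the methylene end of the alkene, and C3-C8 drops to a single bond. As drawn, C3 carries no hydrogen, C8 carries two and C4 carries three. At the saddle point C3, C4, O2 and C8 form a ring of four atoms. In the product, C3 is a quaternary carbon bearing three methyl groups and C8, and C8 is a methylene carbon bearing C3 and O2, with O2 now joined to C8 and the amino group.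

On geometries from B3LYP-D3(BJ)/def2-SVP throughout: electronic energies in the gas phase, with barriers from the separated molecules. The barrier of this step: 80.9 kcal/mol at M06-2X/def2-TZVP; 78.8 kcal/mol at ωB97M-V/def2-TZVP; the move, -2.1 kcal/mol. That move has a median of -2.8 kcal/mol in its class (179 steps computed alike) and runs from -4.1 kcal/mol to -1.7 kcal/mol in eight of ten: this step lies inside that span. For a next step computed alike expect the barrier at ωB97M-V/def2-TZVP within 1.3 kcal/mol of its barrier at M06-2X/def2-TZVP plus the class's median: it held in eight of ten or more of these steps. This step's own barriers, 80.9 kcal/mol at M06-2X/def2-TZVP and 78.8 kcal/mol at ωB97M-V/def2-TZVP, differ by 2.1 kcal/mol; once the median is added the distance is 0.7 kcal/mol (the sum: 78.1 kcal/mol): within the allowance. This step is itself among the 179 steps counted.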